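I start with what is drawn. `C[CH:10]([N:5]=O)[CH:9](N)[CH3:7]` is where the first reaction starts, and `c1c[n:12][c:4]([CH:2]=[O:3])o1` is where the second reaction starts.

I take the first reaction and read its molecule atom by atom. It is a chain of four carbon atoms, joined by single bonds. The two inner carbons are C10 and C9. C10 bears a nitroso group, bound through its nitrogen N5. C9 bears an amino group. C9 also holds the methyl carbon C7, which is one end of the chain. The other end is an unlabelled methyl group on C10. No ring is drawn and no formal charge. The only double bond is the one inside the nitroso group.

Now the whole change: `C[CH:10]([N:5]=O)[CH:9](N)[CH3:7]>>C/[CH:10]=[CH:9]/N.O=[N:5][CH3:7]`. I go through it bond by bond. C9-C7 breaks. The methyl group leaves its carbon. C7-N5 forms. The same methyl group lands on the nitroso nitrogen. C10-N5 breaks. The nitrogen lets go of the chain. C10-C9 rises to a double bond. I commit: a methyl group moves from C9 to N5, and N5 departs with it. Two bonds break and one bond forms. The reacting atoms C7, N5, C10 and C9 close a ring of four at the saddle point.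

Now the end of it. `C/[CH:10]=[CH:9]/N` is a chain of three carbons with a double bond between C10 and C9 and the amino group still on C9. `O=[N:5][CH3:7]` is nitrosomethane, with C7 as its one carbon. One molecule has become two. Every hydrogen sits on the same atom as at the start.

On to the second reaction. Its molecule is a five-membered ring with one oxygen, one nitrogen and three carbons. C4 is the ring carbon bonded to both the ring oxygen and N12. C4 bears an aldehyde group. In that group C2 is the carbon, O3 the oxygen and H2 the hydrogen. The two other ring carbons bear one hydrogen each.

The whole change is `c1c[n:12][c:4]([CH:2]=[O:3])o1>>[O+:3]#[C-:2].c1c[nH:12][c-:4][o+]1`. C2-C4 breaks. The aldehyde carbon comes off the ring. C2-H2 breaks. The hydrogen comes off the same carbon. N12-H2 forms. The hydrogen ends on the ring nitrogen next to C4. Two bonds break and one bond forms here too. C2 and O3 stay joined, and `[O+:3]#[C-:2]` is carbon monoxide, drawn with a triple bond and a formal charge on each atom. `c1c[nH:12][c-:4][o+]1` keeps the five-membered ring. N12 now carries the former H2. C4 has no substituent left and is drawn with a negative charge, and the ring oxygen is drawn with a positive one.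

I put the two drawings side by side. Alike: each starts from a single neutral molecule, each breaks two bonds and forms one, each sends out a fragment with a multiple bond to oxygen. Each moves one group to a nitrogen atom. Unalike: the group that moves is a methyl group in the first reaction and a single hydrogen atom in the second reaction. The first reaction starts from an open chain, the second reaction from a ring with an aldehyde on it. The first reaction's products are drawn without charges, the second reaction's products both with them.

Sorted by the atoms that move, one or more of the bonds that form or break in the second reaction end at a hydrogen atom, in the first reaction none does; both start from one molecule and end as more than one.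

The level is ωB97M-V/def2-TZVP on geometries from B3LYP-D3(BJ)/def2-SVP in the gas phase throughout; each barrier is counted from the minimum at the reactant end of the path. Temperature 298.15 K; zero-point and thermal terms from a frequency calculation at B3LYP-D3(BJ)/def2-SVP.

The first reaction's barrier in kcal/mol: electronic energy 66.4; with zero-point energy 64.1; enthalpy 64.0; free energy (harmonic, 1 atm) 64.6; free energy (low modes after Grimme, 1 M) 64.4. The second reaction's barrier in kcal/mol: electronic energy 64.7; with zero-point energy 60.7; enthalpy 60.8; free energy (harmonic, 1 atm) 60.4; free energy (low modes after Grimme, 1 M) 60.4.

A move of the standard state from 1 atm to 1 M changes neither free-energy barrier: one species goes in and one saddle point comes out in each reaction. The low modes' treatment after Grimme moves the first reaction's barrier by -0.2 and the second's by 0.0 kcal/mol in the last step, apart from the standard state.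

With a methyl group travelling in one drawing and a hydrogen in the other, zero-point energy shifts the second reaction's barrier by -4.0 and the first reaction's by -2.3 kcal/mol; 1.7 kcal/mol lies between the two steps, and the lower one is the second reaction's. I count the bonds to hydrogen off the drawings, ten in the amino nitroso chain and three in the ring aldehyde, and the calculation finds that the first reaction has ten modes above 2,500 cm-1 in the reactant and ten at the saddle point; the second has three and two; in both the first count equals the number of bonds to hydrogen atoms. C2-H2 is the bond to hydrogen that breaks at the aldehyde, and of the two zero-point steps the modes above 2,500 cm-1 give +0.5 in the first reaction and -4.2 kcal/mol in the second, 4.7 kcal/mol apart, the lower in the second reaction; all other modes together give -2.8 in the first and +0.2 kcal/mol in the second. Hydrogen stays put in the chain and moves in the aldehyde, and the zero-point step is the lower where a hydrogen is among the atoms whose bonds form or break, as in 78 of 100 pairs of this kind. In the second reaction the bond to hydrogen that is being broken has lost its stiff stretch at the saddle point: that motion has become the way over the barrier; half a quantum of a stretch near 3,000 cm-1, some 4 kcal/mol, is no longer there to be paid.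

Back to the nitroso chain and its ring of four reacting atoms: among the 2,894 reactions from one molecule with no hydrogen among the atoms whose bonds form or break, whose changing bonds close a ring of four, the zero-point step has a median of -1.9 and its first and last tenth at -3.3 and -0.8 kcal/mol: the first reaction's, -2.3 kcal/mol, lies between these two tenths. Then the ring aldehyde, whose hydrogen goes from C2 to N12: -4.0 kcal/mol is the second reaction's zero-point step; the 624 reactions from one molecule, where a hydrogen goes from carbon to nitrogen, have a median of -3.9, with the first tenth at -4.9 and the last at -3.1 kcal/mol: it lies between the two tenths. With the methyl shift placed beside the hydrogen shift, the computed result is that the first reaction's barrier is the higher in both: by 1.7 kcal/mol in electronic energy and by 4.0 kcal/mol in free energy (low modes after Grimme, 1 M), a gap wider by 2.3 kcal/mol.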